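`CC(C)O[C:9]1=[C:2](C#N)[C:10](=[O:5])[C:3](=[O:1])[O:6]1>>CC(C)O[C:9]([C:2](C#N)=[C:10]=[O:5])=[O:6].[C-:3]#[O+:1]`

`CCC[C:9]1=[C:2](C#N)[C:10](=[O:5])[C:3](=[O:1])[O:6]1>>CCC[C:9]([C:2](C#N)=[C:10]=[O:5])=[O:6].[C-:3]#[O+:1]`

The pair shown is made of two reactions of a single class: each time, from left to right as drawn, a loss of carbon monoxide from a furan-2,3-dione to an alpha-oxoketene.

The isopropoxy member has an isopropoxy group on C9 where the propyl member has a propyl group, and that is the single change between the two structures. On the left-hand side of each reaction stands one molecule, built on a ring of five atoms: C9, C2, C10, C3 and O6. C3 carries O1, C10 carries O5, and C2 carries the cyano group. On the right-hand side stand two molecules: an open chain with C9 as a carbonyl carbon and C2, C10 and O5 as its ketene unit, and carbon monoxide, made of C3 and O1. In both members, O6-C3 breaks and C3-C10 breaks, so the right-hand side has no ring. O6-C9 rises to a double bond. C10-C2 rises to a double bond. C2-C9 drops to a single bond. C3-O1, a double bond on the left-hand side, is a triple bond on the right-hand side. The changed group is bonded directly to C9 on both sides: through its oxygen in the isopropoxy member, through a carbon in the propyl member. C9 is itself an atom whose bonds change, and it is bonded to O6, one end of the broken O6-C3.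

For both members the reaction energy is taken between the separate, relaxed molecules of the two sides, right-hand side less left-hand side; which member has the lower, that is the more negative, reaction energy is said only for differences above 1.0 kcal/mol; the structures of reactants and products were optimised once, at B3LYP-D3(BJ)/def2-SVP, and both levels use them; the four reaction energies are electronic energies, computed for the gas phase.

At B3LYP-D3(BJ)/def2-SVP the isopropoxy member shows a reaction energy of 14.5 kcal/mol, the propyl member one of 23.2 kcal/mol: a difference of 8.7 kcal/mol, and the isopropoxy member lies lower.

At ωB97M-V/def2-TZVP, 7.1 kcal/mol is computed as the reaction energy of the isopropoxy member, 15.4 kcal/mol as that of the propyl member; the difference comes to 8.3 kcal/mol, and the lower value belongs to the isopropoxy member.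

On paper, the propyl member's reaction forwards and the isopropoxy member's backwards add up to an exchange, whose energy is the propyl member's reaction energy less the isopropoxy member's.

The step from B3LYP-D3(BJ)/def2-SVP to ωB97M-V/def2-TZVP changes the reaction energy of the isopropoxy member by -7.4 kcal/mol and that of the propyl member by -7.8 kcal/mol; the difference was +8.7 kcal/mol and becomes +8.3 kcal/mol: a change of 0.4 kcal/mol.

Within the class (391 counted pairs from 284 reactions), 0.5 kcal/mol is the median size of a difference's change, 8.0 kcal/mol that of a reaction energy's shift; in eight pairs out of ten the change is 1.8 kcal/mol or less; a lower member can be named at B3LYP-D3(BJ)/def2-SVP in 231 pairs: at ωB97M-V/def2-TZVP the same member is lower in 204, the other in none, and the call is too close in 27; the pairs counted for the class include this pair.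

For one more pair from the class, the difference at ωB97M-V/def2-TZVP can be put equal to the one at B3LYP-D3(BJ)/def2-SVP, a rule that is off by 1.8 kcal/mol or less eight times out of ten; of the 231 ranked pairs the ranking survives in 204; a difference changes by 0.5 kcal/mol in the median, a reaction energy on its own shifts by 8.0 kcal/mol: at least twice as much; the counts compare one setting with the other and give no verdict on either level.

The rule, applied to this pair, misses by 0.4 kcal/mol, within the 1.8 kcal/mol allowed; the isopropoxy member stays the lower member, at B3LYP-D3(BJ)/def2-SVP and at ωB97M-V/def2-TZVP.

How often such an estimate holds was counted on some computed cases of the class; for further cases it may hold less often.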